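What sits on the reacting atoms is the first thing to establish, and the drawing settles it: `COC(=O)[C:7]1=[C:10](C=O)[N:5](C)[C:6](=[O:1])[C:4]1=[O:3]>>COC(=O)[C:7](/[C:10](C=O)=[N:5]/C)=[C:4]=[O:3].[C-:6]#[O+:1]`. The ring has five members. N5 carries a methyl group, C10 a formyl group and C7 an ester group, while C6 and C4 are neighbouring carbonyl carbons, with O1 on C6 and O3 on C4. As drawn, from left to right, this step is a loss of carbon monoxide from a pyrrole-2,3-dione to an imidoylketene. Which bonds must go? N5-C6 and C6-C4 break, so C6 leaves with O1. Then N5-C10 rises to a double bond, C4-C7 rises to a double bond, and C7-C10 drops to a single bond.

What did the structures promise before any energy was known? The forecaster reasoned that two neighbouring carbonyl carbons in a small ring would make C6-C4 cheaper to break than an ordinary carbon-carbon bond. The forecaster expected the ester and formyl groups to stabilise the developing conjugated system. For the balance of the whole step, the forecaster expected two single bonds to be traded for the strong triple bond of carbon monoxide plus cumulated double bonds. It also expected the heavily substituted ketene to be only moderately stabilised, and that the step should cost energy overall.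

How high is the saddle point, and from what zero? Unless something else is named, an energy here is an electronic energy at ωB97M-V/def2-TZVP on geometries from B3LYP-D3(BJ)/def2-SVP in the gas phase, and a barrier is counted from the reactant at its lowest located minimum. The calculation finds a barrier of 40.9 kcal/mol in electronic energy above the reactant at its lowest located minimum at ωB97M-V/def2-TZVP//B3LYP-D3(BJ)/def2-SVP in the gas phase. The blind forecast of 35.0 kcal/mol for the barrier in electronic energy above the reactant at its lowest located minimum at ωB97M-V/def2-TZVP//B3LYP-D3(BJ)/def2-SVP in the gas phase came out 5.9 kcal/mol too low.

Does the answer depend on where the count starts? The minimum at the reactant end of the path is a starting point of its own, and from it the step has a barrier of 40.9 kcal/mol in electronic energy above the minimum at the reactant end of the path at ωB97M-V/def2-TZVP//B3LYP-D3(BJ)/def2-SVP in the gas phase.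

What do other levels give on those structures? Keeping the structures of the saddle point and of the minima on both sides as B3LYP-D3(BJ)/def2-SVP gave them, the barrier in electronic energy above the reactant at its lowest located minimum in the gas phase is 44.8 kcal/mol at B3LYP-D3(BJ)/def2-SVP, 46.9 kcal/mol at PBE0-D3(BJ)/def2-TZVP, 44.9 kcal/mol at ωB97X-D/6-311+G(d,p), 50.8 kcal/mol at ωB97X-D/def2-SVP and 40.9 kcal/mol at ωB97M-V/def2-TZVP. Each comparison needs a fixed reference, and the level of the geometry supplies one. In electronic energy in the gas phase, the change from B3LYP-D3(BJ)/def2-SVP to PBE0-D3(BJ)/def2-TZVP//B3LYP-D3(BJ)/def2-SVP raises the barrier, counted from the reactant at its lowest located minimum, by 2.1 kcal/mol. Two further comparisons share one functional and differ in the basis set. In electronic energy in the gas phase, the change from B3LYP-D3(BJ)/def2-SVP to ωB97X-D/6-311+G(d,p)//B3LYP-D3(BJ)/def2-SVP moves the barrier, counted from the reactant at its lowest located minimum, by 0.1 kcal/mol, which counts as about the same. In electronic energy in the gas phase, the change from B3LYP-D3(BJ)/def2-SVP to ωB97X-D/def2-SVP//B3LYP-D3(BJ)/def2-SVP raises the barrier, counted from the reactant at its lowest located minimum, by 5.9 kcal/mol.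

Last come the surroundings: two continuum models for each of two solvents. Going from the gas phase to a conductor-like polarizable continuum model of toluene at B3LYP-D3(BJ)/def2-SVP, in electronic energy, raises the barrier, counted from the reactant at its lowest located minimum, by 2.0 kcal/mol, and going from the gas phase to the SMD (solvation model based on density) continuum model of toluene at B3LYP-D3(BJ)/def2-SVP, in electronic energy, raises the barrier, counted from the reactant at its lowest located minimum, by 3.3 kcal/mol. Going from the gas phase to a conductor-like polarizable continuum model of acetonitrile at B3LYP-D3(BJ)/def2-SVP, in electronic energy, raises the barrier, counted from the reactant at its lowest located minimum, by 3.7 kcal/mol, and going from the gas phase to the SMD (solvation model based on density) continuum model of acetonitrile at B3LYP-D3(BJ)/def2-SVP, in electronic energy, raises the barrier, counted from the reactant at its lowest located minimum, by 5.0 kcal/mol.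

Where does the step lead? The path ends with a reaction energy of 26.0 kcal/mol in electronic energy between the minima at the two ends of the path at ωB97M-V/def2-TZVP//B3LYP-D3(BJ)/def2-SVP in the gas phase. Those ends also show a reaction energy of 36.4 kcal/mol in electronic energy between the minima at the two ends of the path at B3LYP-D3(BJ)/def2-SVP in the gas phase. The separate molecules show a reaction energy of 28.0 kcal/mol in electronic energy between the separate, relaxed molecules of the two sides at ωB97M-V/def2-TZVP//B3LYP-D3(BJ)/def2-SVP in the gas phase. As for the balance of the two sides, the blind forecast of 10.0 kcal/mol for the reaction energy in electronic energy between the separate, relaxed molecules of the two sides at ωB97M-V/def2-TZVP//B3LYP-D3(BJ)/def2-SVP in the gas phase came out 18.0 kcal/mol too low.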